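The drawn molecule `C[C@@:8]1(c2ccc(Cl)cc2)[CH2:4][C:9](=O)[O:6]1` is a cyclic ester with a four-membered ring of three carbons and one oxygen. C8 carries a methyl group and a para-chlorophenyl group, and it is bonded to the ring oxygen O6 and to the methylene carbon C4. C9 is the carbonyl carbon of the ester group. It stands between C4 and O6 and bears the second oxygen outside the ring. C4 bears two hydrogens and no other substituent.

Which bonds can go? Each path breaks two opposite bonds of the ring. The loss of a ketene runs as `C[C@@:8]1(c2ccc(Cl)cc2)[CH2:4][C:9](=O)[O:6]1>>C[C:8](c1ccc(Cl)cc1)=[O:6].O=[C:9]=[CH2:4]`. C4-C8 and O6-C9 break, C8-O6 rises to a double bond and C4-C9 rises to a double bond. O6 stays on C8 in the ketone `CC(=O)c1ccc(Cl)cc1`, and C4 leaves with C9 in the ketene `C=C=O`. The loss of carbon dioxide runs as `C[C@@:8]1(c2ccc(Cl)cc2)[CH2:4][C:9](=O)[O:6]1>>C[C:8](c1ccc(Cl)cc1)=[CH2:4].O=[C:9]=[O:6]`. Here C4-C9 and C8-O6 break, while C4-C8 rises to a double bond and O6-C9 rises to a double bond. C4 stays on C8 in the alkene `C=C(C)c1ccc(Cl)cc1`, and O6 leaves with C9 in `O=C=O`. The two paths therefore use the four ring bonds in opposite roles: the pair that breaks on one path is the pair that rises to double bonds on the other.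

What would the structures alone lead one to think? The forecaster reasoned from the groups on C8. The forecaster expected that a stretching C8-O6 would put positive character on C8. The methyl group and the aryl ring should stabilise that charge. The negative character should sit comfortably on the oxygen fragment. The forecaster argued that the ketene path would have the opposite polarity. Breaking O6-C9 would put cationic character on an acyl carbon, and that should be poorly tolerated. Breaking C4-C8 would leave a carbanion on a methylene that the forecaster mistakenly took to lack stabilisation; in fact the neighbouring C9 carbonyl would stabilise that anion as an enolate. The forecaster thought that ketene would be a much less stable fragment than carbon dioxide. The forecaster expected that the loss of carbon dioxide path would have the lower barrier. It guessed a size for that gap as well.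

Barriers are counted from the reactant at its lowest located minimum; unless something else is named they are given in electronic energy, in the gas phase, at ωB97M-V/def2-TZVP//B3LYP-D3(BJ)/def2-SVP. The blind forecast that the loss of carbon dioxide path would have the lower barrier holds: the barrier in electronic energy above the reactant at its lowest located minimum at ωB97M-V/def2-TZVP//B3LYP-D3(BJ)/def2-SVP in the gas phase on the loss of a ketene path, 54.0 kcal/mol, is higher than that on the loss of carbon dioxide path, 37.3 kcal/mol. On the size, the blind forecast of 12.0 kcal/mol for the gap by which the loss of carbon dioxide path would lie below the other, both barriers taken in electronic energy above the reactant at its lowest located minimum at ωB97M-V/def2-TZVP//B3LYP-D3(BJ)/def2-SVP in the gas phase, came out 4.7 kcal/mol too small.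

What does the comparison come to? The loss of carbon dioxide path is favoured over the loss of a ketene path, of the paths computed. In the calculation, the barrier in electronic energy above the reactant at its lowest located minimum at ωB97M-V/def2-TZVP//B3LYP-D3(BJ)/def2-SVP in the gas phase of the loss of carbon dioxide path lies 16.7 kcal/mol below that of the loss of a ketene path. A second pair of barriers stands beside these: the barrier in electronic energy above the reactant at its lowest located minimum at B3LYP-D3(BJ)/def2-SVP in the gas phase on the loss of carbon dioxide path, 30.5 kcal/mol, is lower than that on the loss of a ketene path, 47.0 kcal/mol. And the two product pairs? The reaction energy in electronic energy between the separate, relaxed molecules of the two sides at ωB97M-V/def2-TZVP//B3LYP-D3(BJ)/def2-SVP in the gas phase on the loss of carbon dioxide path, -7.2 kcal/mol, is lower than that on the loss of a ketene path, 26.5 kcal/mol.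

Now the transition states themselves. By bond order is meant the Wiberg bond order in the IAO basis, by charge the IAO charge, at B3LYP-D3(BJ)/def2-SVP. How far have the breaking bonds come at each of them? The mean share of their change in bond order that the two breaking bonds have made at the transition state of the loss of a ketene path, 56%, and that at the transition state of the loss of carbon dioxide path, 57%, are about the same, and the transition state is central in both paths.

Which of the two breaking bonds has moved further on each path? C4-C8 is further along than O6-C9 at the transition state of the loss of a ketene path, and at the transition state of the loss of carbon dioxide path, C8-O6 is further along than C4-C9. How evenly the pair moves is a separate question: the synchronicity at the transition state of the loss of a ketene path, 0.73, is larger than that at the transition state of the loss of carbon dioxide path, 0.51.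

What charge does each ring atom carry at the two transition states? The charge on C4 at the transition state of the loss of a ketene path, -0.45 e, is more negative than that at the transition state of the loss of carbon dioxide path, -0.36 e, and the charge on C8 at the transition state of the loss of a ketene path, 0.35 e, is more positive than that at the transition state of the loss of carbon dioxide path, 0.24 e. For the ring oxygen, the charge on O6 at the transition state of the loss of carbon dioxide path, -0.55 e, is more negative than that at the transition state of the loss of a ketene path, -0.38 e. The carbonyl carbon comes next: the charge on C9 at the transition state of the loss of carbon dioxide path, 0.55 e, is more positive than that at the transition state of the loss of a ketene path, 0.46 e.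

Does the charge on C9 go along with the barrier here?

In this pair the lower barrier in electronic energy above the reactant at its lowest located minimum at ωB97M-V/def2-TZVP//B3LYP-D3(BJ)/def2-SVP in the gas phase goes with the more positive charge on C9 at the transition state.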